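`CCO[C@@H:3](C)[C:4](=O)[N:5]=[N+:7]=[N-:6]`

Notes to self on this azide, starting with the atoms that react. C3 carries an ethoxy group through its oxygen, a methyl group and one hydrogen, and its fourth bond goes to C4. C4 is a carbonyl carbon: it holds its oxygen, with C3 on one side and N5 on the other. N5 is the inner end of the azide group, whose atoms are bonded in the order N5, N7, N6, with a formal plus charge on N7 and a formal minus charge on N6. There is no ring anywhere in these structures, and C3 is the one stereocentre drawn. The whole reactant is `CCO[C@@H](C)C(=O)N=[N+]=[N-]`, and with labels on the reacting atoms it is `CCO[C@@H:3](C)[C:4](=O)[N:5]=[N+:7]=[N-:6]`.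

The reaction as one labelled line: `CCO[C@@H:3](C)[C:4](=O)[N:5]=[N+:7]=[N-:6]>>CCO[C@@H:3](C)[N:5]=[C:4]=O.[N:7]#[N:6]`. This is a single step with two products. C3 changes partner, from carbon to nitrogen: C3-C4 breaks and C3-N5 forms. In the same step N5-N7 breaks, C4-N5 rises to a double bond, and N6-N7 rises to a triple bond. N7 and N6 leave as a unit, as dinitrogen, `N#N`.

The other product is the isocyanate `CCO[C@@H](C)N=C=O`, with labels `CCO[C@@H:3](C)[N:5]=[C:4]=O`. Now for where everything ends up. The ethoxy group, the methyl group and the hydrogen all stay on C3, and none of their bonds is touched. As drawn, C3 is still a stereocentre, with N5 in the position that C4 held. Both products are drawn neutral, with the formal charges of the azide group gone. The carbonyl oxygen stays on C4, which is now the central carbon of the isocyanate group.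

A card of this reaction's class is counted over 34 reactions that we have computed ourselves, each with a path that joins its two ends; each is, as drawn, a Curtius rearrangement; all of them start from an acyl azide in which a secondary carbon shifts (Curtius). At ωB97M-V/def2-TZVP//B3LYP-D3(BJ)/def2-SVP in the gas phase, all energies are electronic; a barrier counts from the minimum at the reactant end of the path. From 25.7 kcal/mol to 29.6 kcal/mol run the middle eight tenths of the card's barriers; the median of all is 26.5 kcal/mol. Tried on its own members, each left out in turn, the median of the others misses the calculated barrier by 1.1 kcal/mol on the mean; 79% of these estimates lie within two kcal/mol. Left out in its turn, this reaction is given 26.6 kcal/mol. Its calculated barrier is 26.0 kcal/mol. This barrier lies inside the span in which eight of ten of the card's barriers lie. At 0.6 kcal/mol too high, the estimate's miss is about as large as the card's mean error of 1.1 kcal/mol. At the saddle point, for C3-N5 eight of ten of the card's reactions have 2.19 Å to 2.26 Å, the card estimates 2.20 Å, and the calculation gives 2.26 Å; for C3-C4 eight of ten of the card's reactions have 1.60 Å to 1.64 Å, the card estimates 1.60 Å, and the calculation gives 1.64 Å; for N5-N7 eight of ten of the card's reactions have 1.75 Å to 1.81 Å, the card estimates 1.79 Å, and the calculation gives 1.73 Å. By how far its bonds have changed, this is an early transition state.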